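How high is the barrier for this step? Begin with the drawing: `[Pd+:6]<-1<-2(<-[P:3](C)(C)CCC[P:5]2(C)C)(<-[CH2:1]=[CH2:2]1)[c:4]1cccc(SC/C(c2c(sc(Cl)c2)Cl)=N\O)c1>>[Pd+:6]<-1<-2<-3(<-[P:5](C)(C)CCC[P:3]1(C)C)[CH2:2][CH2:1][c:4]21cc(SC/C(c2cc(Cl)sc2Cl)=N\O)cc[cH]13`. On Pd6 you can read the aryl carbon C4, the ethene held side-on through C1 and C2, and a chelate through P3 and P5. The aryl ring bears, at its meta position, a sulfur that leads through a methylene to the oxime carbon, and that carbon also carries a dichlorothiophene ring. What happens here is an insertion of an alkene into a bond between cationic palladium and an aryl carbon. At the start Pd6 bears bis(dimethylphosphino)propane. The source of both energies and geometries is the neural network potential OrbMol v2. The complex carries a single positive charge in all, with no counterion. In the drawing C4-C1 forms while Pd6-C1 breaks and Pd6-C4 loosens. Follow the new chain in the second structure: Pd6-C2, then C2-C1, then C1-C4. The alkene starts in the plane of the other ligands, so no turn from an upright form is in the barrier. On Pd6, C4 lies opposite P3 at the start and C2 opposite P5 at the end; forms with the ligands rearranged were not examined. At the end the ring that moved is held side-on by Pd6, through C4 and a neighbouring carbon, drawn as two arrows.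

The forecaster saw the structures, the type of step, the method and a remark on the start, but no number. The forecaster read a cationic square-planar centre held by a chelate with small, strongly donating methyl groups, and it saw little steric push around the alkene. It took the alkene as already aligned with the Pd6-C4 bond, needing little reorganisation. It reasoned that the positive charge made the alkene electrophilic and that the aryl group migrated readily, its pi system able to keep touching the metal through the saddle point. It set the distant meta substituent aside as a minor electronic influence and let the donating phosphines stabilise the starting alkene complex somewhat, which put the barrier in the middle of the usual range. It judged the exchange of a carbon-carbon pi bond and a metal-aryl bond for a carbon-carbon sigma bond and a metal-alkyl bond clearly downhill, with side-on contact from the ring carbons at the vacated site adding stabilisation. For the saddle point it pictured an early to central position, with the forming bond still well above a full bond and Pd6-C4 stretching only slightly as the aryl group stayed attached.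

Now to what the calculation found, beginning with the bonds. C4-C1 is 2.63 Å at the start, 2.04 Å at the saddle point and 1.52 Å at the end. Pd6-C4 is 2.06 Å at the start and 2.14 Å at the saddle point. Pd6-C1 goes from 2.36 Å through 2.32 Å in the transition state to 2.71 Å. Pd6-C2 is 2.12 Å at the saddle and 2.07 Å at the end. C2-C1 comes to 1.42 Å in the transition state, against 1.36 Å at the start and 1.52 Å at the end. Pd6-P3 is 2.37 Å at the start, 2.29 Å at the transition state and 2.23 Å at the end. Pd6-P5 moves from 2.28 Å at the start to 2.32 Å at the saddle and to 2.38 Å at the end.

The energies come next. OrbMol v2 approximates ωB97M-V/def2-TZVPD, and a small network trained at this level on similar steps corrected the electronic energies. Keep that in mind as you read the profile. Gas-phase electronic energy is meant, counted from the first minimum, except where stated. The answer to your opening question is a barrier that comes to 7.5 kcal/mol in electronic energy. A single initial conformer lies behind the barrier. The same profile gives a barrier of 25.6 kcal/mol in electronic energy for the way back. Alongside it stands 8.1 kcal/mol as the free energy of activation at 298 K and one atmosphere (low modes treated after Grimme). The correction enters the electronic energy only, and the thermal terms are the potential's own. The second minimum sits 18.1 kcal/mol below the first in electronic energy. The free energy of the step at 298 K comes to -17.2 kcal/mol.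

Set the forecast beside all this and take the verdicts in turn. On the barrier in electronic energy the forecaster gave 15.5 kcal/mol, which is 8.0 kcal/mol too high. On end minus start in electronic energy the forecaster gave -17.0 kcal/mol, which is 1.1 kcal/mol too high. The guess of 2.05 Å for C4-C1 at the saddle came out 0.01 Å too long. On Pd6-C4 at the saddle the forecaster named 2.13 Å, which is 0.01 Å too short.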